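Bonds to sort out in this step, `COC(=O)O[CH:9]=[CH2:10].N#Cc1cccc([C:8](=[O:1])[O:2][OH:4])c1>>COC(=O)O[C@H:9]1[CH2:10][O:4]1.N#Cc1cccc([C:8]([OH:1])=[O:2])c1`: C10-O4, C9-O4 and H4-O1 form, O4-H4 and O4-O2 break. As drawn, from left to right, this step is an epoxidation of an alkene by a peracid (the Prilezhaev reaction).

Start with the alkene, a vinyl carbonate. C9 is double-bonded to C10, and C9 hangs on one single-bonded oxygen of a carbonate group. The carbonate carbon also carries a carbonyl oxygen and a second single-bonded oxygen, and that one is capped by a methyl group. At C9 sit one hydrogen and the carbonate oxygen; C10 is a methylene end with two hydrogens.

The peracid is a benzene ring with two substituents meta to each other, a cyano group and the peracid group. In the peracid group, C8 is attached to the ring and carries O1 as its carbonyl oxygen and O2 as its single-bonded oxygen. O2 is bonded to O4, and O4 carries H4.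

On the product side, O4 passes from O2 to the two alkene carbons. C10-C9 drops to a single bond, and C9, C10 and O4 make up a three-membered ring. This first product is an epoxide with the methyl carbonate on C9, and C9 is a stereocentre, drawn with one configuration.

H4 passes from O4 to O1. C8-O1 drops to a single bond and O2-C8 rises to a double bond. The second product is meta-cyanobenzoic acid, with O2 as its carbonyl oxygen and O1 as its hydroxyl oxygen.

Reaction energies are differences between the separate, relaxed molecules of the two sides; only the level of the energy changes: the geometries are those of B3LYP-D3(BJ)/def2-SVP; all energies are electronic energies in the gas phase. This step's reaction energy is -49.8 kcal/mol at B3LYP-D3(BJ)/def2-SVP and -52.1 kcal/mol at ωB97M-V/def2-TZVP: the reaction energy shifts by -2.3 kcal/mol. Within the class, over 503 counted steps, the median shift is -2.0 kcal/mol, with eight of ten between -2.8 kcal/mol and -1.4 kcal/mol; this step, one of those counted, lies inside that span. With a further step of this class in hand, take 2.0 kcal/mol off its reaction energy at B3LYP-D3(BJ)/def2-SVP to estimate the one at ωB97M-V/def2-TZVP, usually to within 0.8 kcal/mol (how far the span above reaches from its median); the margin tells how well the one level can stand in for the other in this class, not how accurate either is. Applied to this step, the rule turns -49.8 kcal/mol into -51.8 kcal/mol (less 2.0 kcal/mol); at ωB97M-V/def2-TZVP the calculation gives -52.1 kcal/mol, 0.3 kcal/mol away, inside the margin.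

How often such an estimate holds was counted on some computed cases of the class; for further cases it may hold less often.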